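`CC(C)[C:5](C)=[C:2]=O.FC(F)(F)[CH:9]=[O:4]>>CC(C)[C@:5]1(C)[C:2](=O)[O:4][C@H:9]1C(F)(F)F`

`CC(C)[C:5](C)=[C:2]=O.CC(C)[CH:9]=[O:4]>>CC(C)[C@@:5]1(C)[C:2](=O)[O:4][C@@H:9]1C(C)C`

Each of the two reactions drawn here, read from left to right, is a [2+2] cycloaddition of a ketene with a carbonyl compound to a beta-lactone.

The single change between the two structures lies in the aldehyde: the trifluoromethyl member has a trifluoromethyl group on C9, and the isopropyl member has an isopropyl group there. C9 is the carbonyl carbon of that aldehyde and also bears one hydrogen; O4 is its carbonyl oxygen. The other partner is one ketene in both reactions, with C5 bearing a methyl group and an isopropyl group, and C2, the central ketene carbon, bearing the terminal oxygen. This isopropyl group on C5 stands in both members and is distinct from the group that varies. In both reactions two bonds form, C5-C9 and C2-O4, and the drawing marks none as broken. C5-C2 drops to a single bond, and C9-O4 drops to a single bond. The varied group sits directly on C9, an atom of the new bond C5-C9. The product of each member is a beta-lactone with a four-membered ring. Its ring runs through C5, C2, O4 and C9; C2 carries a carbonyl oxygen, C5 carries the methyl and isopropyl groups, and C9 carries its hydrogen and the varied group.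

The geometries come from B3LYP-D3(BJ)/def2-SVP for both levels; the barriers are given in electronic energy, in the gas phase; which barrier is the lower is said only for gaps over 1.0 kcal/mol; both members' barriers are counted from the separated molecules.

The trifluoromethyl member comes to a barrier of 19.7 kcal/mol at M06-2X/def2-TZVP, the isopropyl member to one of 25.9 kcal/mol; the gap is 6.2 kcal/mol, and the lower barrier is the trifluoromethyl member's.

The trifluoromethyl member's barrier stands at 18.5 kcal/mol and the isopropyl member's at 24.7 kcal/mol at ωB97M-V/def2-TZVP: the two lie 6.2 kcal/mol apart, and the trifluoromethyl member has the lower barrier.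

Between M06-2X/def2-TZVP and ωB97M-V/def2-TZVP the two barriers move by -1.2 kcal/mol (the trifluoromethyl member) and -1.2 kcal/mol (the isopropyl member): taken as the isopropyl member's barrier less the trifluoromethyl member's, the gap is +6.2 kcal/mol before the change and after, the same to the tenth.

Across 461 counted pairs of 357 reactions in this class, by size, the median move is 1.0 kcal/mol for a barrier and 0.2 kcal/mol for a gap, and eight gaps of ten move by 0.6 kcal/mol or less; 335 of the pairs have a gap that is called at M06-2X/def2-TZVP: at ωB97M-V/def2-TZVP the order is kept in 322 of these, turned round in none and too close to call in 13; this pair is among those counted.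

If a further pair of this class is in question, the estimate of the gap at ωB97M-V/def2-TZVP is the gap at M06-2X/def2-TZVP, to within 0.6 kcal/mol in eight cases of ten; the barriers themselves move at least twice as far: 1.0 kcal/mol in the median against 0.2 kcal/mol; what is counted is what the change of level does to a pair's gap, not the error of either level.

With 0.0 kcal/mol, the move of this pair's gap lies within the allowance of 0.6 kcal/mol; and the order stands: the lower barrier is the trifluoromethyl member's at M06-2X/def2-TZVP and at ωB97M-V/def2-TZVP.

How often such an estimate holds was counted on some computed cases of the class; for further cases it may hold less often.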